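The question is how high the barrier of this step stands at three levels of theory on one set of optimised structures: `CC1(N)[CH2:2][CH:1]1[OH:9].[CH2:8]=[CH2:5]>>CC(N)([CH2:2][CH2:5][CH3:8])[CH:1]=[O:9]`. The ring of `CC1(N)[CH2:2][CH:1]1[OH:9]` has three carbon atoms. C1 carries the hydroxyl group, C2 is a methylene group, and the third ring carbon, bonded to both, bears the methyl and amino groups. The partner `[CH2:8]=[CH2:5]` offers two methylene ends, C5 and C8. Comparing the drawn structures gives the bond changes. C8-H9 and C2-C5 form, while O9-H9 and C2-C1 break. C1-O9 rises to a double bond and C5-C8 drops to a single bond. The ring of three carbons opens, and `[CH3:8][CH2:5][CH2:2]C(C)(N)[CH:1]=[O:9]` carries an aldehyde group at C1 and a propyl chain on the old ring carbon. At the saddle point the reacting atoms form a ring of six atoms.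

The saddle point and the minima on both sides were optimised at B3LYP-D3(BJ)/def2-SVP, and each other level is a single point on those structures. How high is the barrier at the level of the optimisation, what do the single points give, and how far does each lie from that first number?

For the energies, the level is B3LYP-D3(BJ)/def2-SVP in the gas phase and the energies are given in electronic energy, unless something else is named; a barrier is counted from the separated molecules. The step has a barrier of 38.4 kcal/mol in electronic energy above the separated molecules at B3LYP-D3(BJ)/def2-SVP in the gas phase. One single point gives a barrier of 43.4 kcal/mol in electronic energy above the separated molecules at B3LYP/def2-SVP//B3LYP-D3(BJ)/def2-SVP in the gas phase. The other gives a barrier of 46.7 kcal/mol in electronic energy above the separated molecules at M06-2X/def2-TZVP//B3LYP-D3(BJ)/def2-SVP in the gas phase.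

Now the shifts, in the same order. Going from B3LYP-D3(BJ)/def2-SVP to B3LYP/def2-SVP//B3LYP-D3(BJ)/def2-SVP, in electronic energy in the gas phase, raises the barrier, counted from the separated molecules, by 5.0 kcal/mol. Then, for the second single point, going from B3LYP-D3(BJ)/def2-SVP to M06-2X/def2-TZVP//B3LYP-D3(BJ)/def2-SVP, in electronic energy in the gas phase, raises the barrier, counted from the separated molecules, by 8.3 kcal/mol.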